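`c1ccc([C:1]#[N+:5][N-:9][C:4](c2cccnc2)=[CH2:2])cc1>>c1ccc([C:1]2=[N:5][N:9]=[C:4](c3cccnc3)[CH2:2]2)cc1`

`FC(F)[C:4](=[CH2:2])[N-:9][N+:5]#[C:1]c1ccccc1>>FC(F)[C:4]1=[N:9][N:5]=[C:1](c2ccccc2)[CH2:2]1`

The two reactions drawn here belong to one class: read from left to right, each is a 1,5-electrocyclisation of an N-vinyl nitrile imine.

Same in both the 3-pyridyl member and the difluoromethyl member: a phenyl ring on C1, then the open chain C1, N5, N9, C4, C2. C1 is triply bonded to N5. N5 carries the formal plus charge and N9 the formal minus charge. C4 is doubly bonded to C2, a terminal methylene. Each reactant is one molecule, and the chain ends C1 and C2 are the atoms that meet.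

Bond changes, identical for both: C1-C2 forms, the one new bond as drawn. No bond breaks. C4-C2 drops to a single bond. N9-C4 rises to a double bond. C1-N5 drops to a double bond. The formal charges are gone on the product side.

The one thing changed is the group on C4. In the 3-pyridyl member it is a pyridine ring bound through a ring carbon; in the difluoromethyl member it is a carbon bearing two fluorines and one hydrogen. C4 is itself a reacting atom: C4-C2 and N9-C4 both change there, and it stands directly next to C2, where the new bond forms. The group's own bond to C4 stays as drawn.

Each product is a neutral molecule with a five-membered ring. Its ring atoms are C1, N5, N9, C4 and C2, with C2 as a methylene between C1 and C4, the phenyl ring on C1 and the varied group on C4.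

A barrier means, for both members, the height above the reactant at its lowest located minimum; electronic energy and the gas phase hold for every barrier here; no lower barrier is named where the two lie within 1.0 kcal/mol; no structure is optimised anew for either level: the geometries are those of B3LYP-D3(BJ)/def2-SVP.

The 3-pyridyl member comes to a barrier of 17.7 kcal/mol at M06-2X/def2-TZVP, the difluoromethyl member to one of 18.9 kcal/mol: the 3-pyridyl member has the lower one, by 1.2 kcal/mol.

At ωB97M-V/def2-TZVP the calculation gives 12.8 kcal/mol for the 3-pyridyl member and 13.9 kcal/mol for the difluoromethyl member; between the two lies a gap of 1.1 kcal/mol, the 3-pyridyl member being the lower.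

The change from M06-2X/def2-TZVP to ωB97M-V/def2-TZVP moves the 3-pyridyl member's barrier by -4.9 kcal/mol and the difluoromethyl member's by -5.0 kcal/mol; the gap between the two, counted as the difluoromethyl member's barrier less the 3-pyridyl member's, changes from +1.2 kcal/mol to +1.1 kcal/mol, by 0.1 kcal/mol.

Across 86 counted pairs of 59 reactions in this class, the median size of a barrier's move is 4.9 kcal/mol, that of a gap's move 0.1 kcal/mol; 0.3 kcal/mol or less holds for eight of ten gaps; of the 25 pairs whose gap is called at M06-2X/def2-TZVP, the order is kept at ωB97M-V/def2-TZVP by 18, turned round by none and too close to call for 7; this pair is among those counted.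

As for a further pair of this class, the gap at M06-2X/def2-TZVP carries over to ωB97M-V/def2-TZVP as it is, within 0.3 kcal/mol in eight cases of ten; a barrier by itself moves by 4.9 kcal/mol in the median, at least twice as far as a gap (0.1 kcal/mol); how true either level is lies outside these numbers.

This pair's gap moves by 0.1 kcal/mol, within the 0.3 kcal/mol that eight of ten keep; and the order stands: the lower barrier is the 3-pyridyl member's at M06-2X/def2-TZVP and at ωB97M-V/def2-TZVP.

How often such an estimate holds was counted on some computed cases of the class; for further cases it may hold less often.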